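In `C1CC[C:9]([N+:5](=[O:2])[O-:3])([CH:7]2CCC2)CC1>>[O:2]=[N:5][OH:3].C1CC[C:9](=[C:7]2CCC2)CC1` the bond to be made is H7-O3, and the bonds to be broken are H7-C7 and C9-N5. The step drawn here, read from left to right, is a five-centre loss of nitrous acid from a nitroalkane. On the left stands one neutral molecule, a cyclohexane ring with two substituents on the same ring carbon, C9: the nitro group, attached through N5, and a cyclobutyl group, attached through C7. C9 carries no hydrogen. C7 is a member of the four-membered ring and carries H7 as its one hydrogen. Within the nitro group, N5 is drawn with a formal positive charge, a double bond to O2 and a single bond to O3, and O3 bears the formal negative charge. On the right stand two neutral molecules. One is nitrous acid, in which N5 has a double bond to O2 and a single bond to O3. H7 passes from C7 to O3, and the formal charges on N5 and O3 are gone. The other is the hydrocarbon cyclohexylidenecyclobutane. Its C7-C9 rises to a double bond, which joins the six-membered ring to the four-membered ring. The two levels differ in how the energy is computed, not in the structures: the geometries are those of B3LYP-D3(BJ)/def2-SVP; each reaction energy is taken between the separate, relaxed molecules of the two sides; the energies are electronic, in the gas phase. For this step the calculation gives a reaction energy of 28.1 kcal/mol at B3LYP-D3(BJ)/def2-SVP and of 23.2 kcal/mol at ωB97M-V/def2-TZVP: a shift of -4.9 kcal/mol. Over 94 counted steps of this class, the shift has its median at -5.3 kcal/mol; -6.1 kcal/mol to -4.4 kcal/mol holds eight of ten; this step, one of those counted, lies inside that span. For a further step in this class, take 5.3 kcal/mol off the value at B3LYP-D3(BJ)/def2-SVP, and the result estimates that step's reaction energy at ωB97M-V/def2-TZVP, allowing 0.9 kcal/mol (how far that span reaches from its median); the margin is on the shift between the two levels alone, not on how accurate either level is. This step by the rule: 28.1 kcal/mol less 5.3 kcal/mol comes to 22.8 kcal/mol, where ωB97M-V/def2-TZVP gives 23.2 kcal/mol; the two values lie 0.4 kcal/mol apart, inside the margin; without the median shift the two values lie 4.9 kcal/mol apart.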